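Question: how high is the barrier of the addition of `[CH2:7]=[CH:2]C#N` to `[CH2:3]=[CH:6]/[CH:5]=[CH:1]/OC(C)=O`, and what does each of several levels of theory give for it on the same set of structures?

At the saddle point the reacting atoms C1, C5, C6, C3, C7 and C2 form a ring of six, and its shape is endo. The whole step is `CC(=O)O/[CH:1]=[CH:5]/[CH:6]=[CH2:3].N#C[CH:2]=[CH2:7]>>CC(=O)O[C@@H:1]1[CH:5]=[CH:6][CH2:3][CH2:7][C@@H:2]1C#N`. The diene `CC(=O)O/[CH:1]=[CH:5]/[CH:6]=[CH2:3]` carries the acetoxy group on C1, and its open methylene end is C3. The alkene `N#C[CH:2]=[CH2:7]` carries the cyano group on C2, and its methylene end is C7. Two bonds form: C3-C7 is a new bond between the two methylene ends, and C1-C2 is a new bond between the two substituted carbons. Within the diene, C3-C6 drops to a single bond, C5-C1 drops to a single bond, and C6-C5 rises to a double bond. In the alkene, C7-C2 drops to a single bond. The product `CC(=O)O[C@@H]1C=CCC[C@@H]1C#N` is thus a cyclohexene with the acetoxy and cyano groups on neighbouring ring carbons.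

The saddle point and the minima on both sides were optimised once; every other level is a single point on those structures. What does the climb cost at the geometry's own level, and what do the other levels say? For the convention, the level is B3LYP-D3(BJ)/def2-SVP in the gas phase and the energies are given in electronic energy, unless something else is named; a barrier is counted from the separated molecules. The optimisation itself yields a barrier of 8.8 kcal/mol in electronic energy above the separated molecules at B3LYP-D3(BJ)/def2-SVP in the gas phase. With the dispersion term left out, the result is a barrier of 19.1 kcal/mol in electronic energy above the separated molecules at B3LYP/def2-SVP//B3LYP-D3(BJ)/def2-SVP in the gas phase. The calculation then finds a barrier of 14.6 kcal/mol in electronic energy above the separated molecules at M06-2X/def2-TZVP//B3LYP-D3(BJ)/def2-SVP in the gas phase. Next in the series stands a barrier of 9.9 kcal/mol in electronic energy above the separated molecules at PBE0-D3(BJ)/def2-TZVP//B3LYP-D3(BJ)/def2-SVP in the gas phase. The two remaining levels give a barrier of 16.0 kcal/mol in electronic energy above the separated molecules at ωB97M-V/def2-TZVP//B3LYP-D3(BJ)/def2-SVP in the gas phase and a barrier of 16.5 kcal/mol in electronic energy above the separated molecules at ωB97X-D/def2-TZVP//B3LYP-D3(BJ)/def2-SVP in the gas phase.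

How does each of these stand against the geometry's own level? As for the dispersion term, at B3LYP-D3(BJ)/def2-SVP, in electronic energy, the D3(BJ) dispersion term lowers the barrier, counted from the separated molecules, by 10.4 kcal/mol. Going from B3LYP-D3(BJ)/def2-SVP to M06-2X/def2-TZVP//B3LYP-D3(BJ)/def2-SVP, in electronic energy in the gas phase, raises the barrier, counted from the separated molecules, by 5.9 kcal/mol. Going from B3LYP-D3(BJ)/def2-SVP to PBE0-D3(BJ)/def2-TZVP//B3LYP-D3(BJ)/def2-SVP, in electronic energy in the gas phase, raises the barrier, counted from the separated molecules, by 1.1 kcal/mol. Going from B3LYP-D3(BJ)/def2-SVP to ωB97M-V/def2-TZVP//B3LYP-D3(BJ)/def2-SVP, in electronic energy in the gas phase, raises the barrier, counted from the separated molecules, by 7.2 kcal/mol. Going from B3LYP-D3(BJ)/def2-SVP to ωB97X-D/def2-TZVP//B3LYP-D3(BJ)/def2-SVP, in electronic energy in the gas phase, raises the barrier, counted from the separated molecules, by 7.7 kcal/mol.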